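`CO[Si](OC)(OC)[C@@H:2]([C:9]#[CH:6])[O:8][CH:3]=[CH2:4]`

I start with the ring. Six atoms carry the change: C2, O8, C3, C4, C6, C9. I trace them in `CO[Si](OC)(OC)[C@@H:2]([C:9]#[CH:6])[O:8][CH:3]=[CH2:4]`. C2 holds the trimethoxysilyl group, the alkyne carbon C9 and the ether oxygen O8. O8 leads on to the vinyl pair C3 and C4. C9 leads on to the terminal carbon C6. The two free ends of the chain are C4 and C6.

Now the bonds. C4-C6 forms. O8-C2 breaks. C3-O8 rises to a double bond, and that gives the aldehyde. C2-C9 rises to a double bond. C4-C3 drops to a single bond. The triple bond between C9 and C6 is drawn as a double bond afterwards, so C2, C9 and C6 make an allene. I land on `CO[Si](C=C=CCC=O)(OC)OC`. One bond made, one bond lost, four shifted in order.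

How high is the saddle point? And how does the answer depend on what I count as the barrier? I fix the convention: unless something else is named, an energy here is an electronic energy at ωB97M-V/def2-TZVP on geometries from B3LYP-D3(BJ)/def2-SVP in the gas phase, and a barrier is counted from the reactant at its lowest located minimum. With that fixed, I have a barrier in electronic energy above the reactant at its lowest located minimum at ωB97M-V/def2-TZVP//B3LYP-D3(BJ)/def2-SVP in the gas phase that comes to 29.8 kcal/mol.

I walk through the kinds of energy. Zero-point energy comes in, and the computed result is a barrier in electronic energy with zero-point energy above the reactant at its lowest located minimum at ωB97M-V/def2-TZVP//B3LYP-D3(BJ)/def2-SVP in the gas phase that comes to 28.2 kcal/mol. Next stands a barrier in enthalpy above the reactant at its lowest located minimum at ωB97M-V/def2-TZVP//B3LYP-D3(BJ)/def2-SVP in the gas phase that comes to 27.9 kcal/mol. Then the harmonic free energy, which gives a barrier in free energy (harmonic, 1 atm) above the reactant at its lowest located minimum at ωB97M-V/def2-TZVP//B3LYP-D3(BJ)/def2-SVP in the gas phase that comes to 28.9 kcal/mol. What do the low modes do? With them treated separately, I find a barrier in free energy (low modes after Grimme, 1 atm) above the reactant at its lowest located minimum at ωB97M-V/def2-TZVP//B3LYP-D3(BJ)/def2-SVP in the gas phase that comes to 28.7 kcal/mol.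

Now the standard state. For a dissolved species the free energy refers to a fixed molar concentration and not to a fixed gas pressure. On that footing the calculation finds a barrier in free energy (low modes after Grimme, 1 M) above the reactant at its lowest located minimum at ωB97M-V/def2-TZVP//B3LYP-D3(BJ)/def2-SVP in the gas phase that comes to 28.7 kcal/mol.

I keep the geometries and change the level. Side by side: with the saddle point and the minima on both sides kept as optimised at B3LYP-D3(BJ)/def2-SVP, the barrier in electronic energy above the reactant at its lowest located minimum in the gas phase comes to 24.6 kcal/mol at B3LYP-D3(BJ)/def2-SVP, 30.4 kcal/mol at M06-2X/6-31G(d), 31.3 kcal/mol at M06-2X/def2-TZVP, 30.2 kcal/mol at ωB97X-D/def2-TZVP and 29.8 kcal/mol at ωB97M-V/def2-TZVP. Against the level of the geometry, in electronic energy in the gas phase, the change from B3LYP-D3(BJ)/def2-SVP to M06-2X/6-31G(d)//B3LYP-D3(BJ)/def2-SVP raises the barrier, counted from the reactant at its lowest located minimum, by 5.9 kcal/mol. Likewise, in electronic energy in the gas phase, the change from B3LYP-D3(BJ)/def2-SVP to M06-2X/def2-TZVP//B3LYP-D3(BJ)/def2-SVP raises the barrier, counted from the reactant at its lowest located minimum, by 6.7 kcal/mol. Also, in electronic energy in the gas phase, the change from B3LYP-D3(BJ)/def2-SVP to ωB97X-D/def2-TZVP//B3LYP-D3(BJ)/def2-SVP raises the barrier, counted from the reactant at its lowest located minimum, by 5.6 kcal/mol.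

The media are left. For toluene, going from the gas phase to a conductor-like polarizable continuum model of toluene at B3LYP-D3(BJ)/def2-SVP, in electronic energy, moves the barrier, counted from the reactant at its lowest located minimum, by 0.2 kcal/mol, which counts as about the same. With the other model, going from the gas phase to the SMD (solvation model based on density) continuum model of toluene at B3LYP-D3(BJ)/def2-SVP, in electronic energy, moves the barrier, counted from the reactant at its lowest located minimum, by 0.8 kcal/mol, which counts as about the same. For acetonitrile, going from the gas phase to a conductor-like polarizable continuum model of acetonitrile at B3LYP-D3(BJ)/def2-SVP, in electronic energy, moves the barrier, counted from the reactant at its lowest located minimum, by 0.5 kcal/mol, which counts as about the same. Finally, going from the gas phase to the SMD (solvation model based on density) continuum model of acetonitrile at B3LYP-D3(BJ)/def2-SVP, in electronic energy, moves the barrier, counted from the reactant at its lowest located minimum, by 0.9 kcal/mol, which counts as about the same.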